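`CS(=O)(=O)[N:5]=[N+:1]=[N-:2].N#C[C:3]#[C:4]C#N`

A sulfonyl group bearing a methyl sits on N5, one end of the azide chain of N5, N1 and N2, while a cyano group sits on each of the alkyne carbons C3 and C4: `CS(=O)(=O)[N:5]=[N+:1]=[N-:2].N#C[C:3]#[C:4]C#N>>CS(=O)(=O)[n:5]1[n:1][n:2][c:4](C#N)[c:3]1C#N`. As drawn, N1 carries a positive formal charge and N2 a negative one, and N5 carries none. The alkyne carbons C3 and C4 are joined by a triple bond in the drawing, and each of them has the cyano group as its only substituent. The product carries a five-membered ring. Two bonds form, N5-C3 and N2-C4, so each end of the azide chain becomes attached to a carbon bearing a cyano group. The sulfonyl group remains on N5 in the product, and the cyano groups remain on C3 and C4.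

As drawn, from left to right, this step is a 1,3-dipolar cycloaddition of an azide to an alkyne.

How high is the barrier of this step, and what exactly does that height count? Does the number stay put when the structures are held fixed and the level of theory changes? Does a continuum medium shift it?

To compare like with like, unless the sentence names something else, read every energy as electronic energy at ωB97M-V/def2-TZVP on geometries from B3LYP-D3(BJ)/def2-SVP in the gas phase and every barrier as measured from the separated molecules. In the calculation, this step has a barrier that comes to 21.6 kcal/mol in electronic energy above the separated molecules at ωB97M-V/def2-TZVP//B3LYP-D3(BJ)/def2-SVP in the gas phase. Next comes the level of theory: one set of structures, the saddle point and the minima on both sides as optimised at B3LYP-D3(BJ)/def2-SVP, gives a barrier in electronic energy above the separated molecules in the gas phase of 15.7 kcal/mol at B3LYP-D3(BJ)/def2-SVP, 23.2 kcal/mol at B3LYP/6-31G(d), 15.6 kcal/mol at B3LYP-D3(BJ)/6-31G(d), 19.8 kcal/mol at ωB97X-D/def2-SVP and 21.6 kcal/mol at ωB97M-V/def2-TZVP.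

Each of these values can be set against the level that supplied the geometries. For the first comparison, in electronic energy in the gas phase, the change from B3LYP-D3(BJ)/def2-SVP to B3LYP/6-31G(d)//B3LYP-D3(BJ)/def2-SVP raises the barrier, counted from the separated molecules, by 7.5 kcal/mol. For the second, in electronic energy in the gas phase, the change from B3LYP-D3(BJ)/def2-SVP to B3LYP-D3(BJ)/6-31G(d)//B3LYP-D3(BJ)/def2-SVP moves the barrier, counted from the separated molecules, by 0.1 kcal/mol: the two values count as about the same. For the third, in electronic energy in the gas phase, the change from B3LYP-D3(BJ)/def2-SVP to ωB97X-D/def2-SVP//B3LYP-D3(BJ)/def2-SVP raises the barrier, counted from the separated molecules, by 4.1 kcal/mol.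

What happens to the barrier in a continuum medium? With one solvent, the barrier, counted from the separated molecules, rises by 1.4 kcal/mol on the way from the gas phase into a conductor-like polarizable continuum model of acetonitrile, at B3LYP-D3(BJ)/def2-SVP, in electronic energy. A second model of that solvent belongs beside it: the barrier, counted from the separated molecules, moves by 0.6 kcal/mol on the way from the gas phase into the SMD (solvation model based on density) continuum model of acetonitrile, at B3LYP-D3(BJ)/def2-SVP, in electronic energy: the two values count as about the same. A second solvent comes next, again with two models. Here the barrier, counted from the separated molecules, moves by 0.8 kcal/mol on the way from the gas phase into a conductor-like polarizable continuum model of toluene, at B3LYP-D3(BJ)/def2-SVP, in electronic energy: the two values count as about the same. In the other model, the barrier, counted from the separated molecules, moves by 0.4 kcal/mol on the way from the gas phase into the SMD (solvation model based on density) continuum model of toluene, at B3LYP-D3(BJ)/def2-SVP, in electronic energy: the two values count as about the same.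

Where does the step lead? The calculation gives a reaction energy that comes to -55.3 kcal/mol in electronic energy between the minima at the two ends of the path at ωB97M-V/def2-TZVP//B3LYP-D3(BJ)/def2-SVP in the gas phase. The same path shows a reaction energy that comes to -49.2 kcal/mol in electronic energy between the minima at the two ends of the path at B3LYP-D3(BJ)/def2-SVP in the gas phase.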